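`C1COC(C[C:2](CC2OCCO2)=[O+:7][O-:8])O1`

I start with what is drawn. C2 is the central carbon. It carries two identical arms: each is a methylene group joined to a five-membered ring, and that ring holds two oxygens with one ring carbon between them. These methylene carbons are the direct neighbours of C2. The rings stand one atom further out. C2 also has a double bond to O7. O7 bears the positive charge and is bonded to O8, which bears the negative charge.

Here is the reaction: `C1COC(C[C:2](CC2OCCO2)=[O+:7][O-:8])O1>>C1COC(C[C:2]2(CC3OCCO3)[O:8][O:7]2)O1`

As drawn, from left to right, this step is a closure of a carbonyl oxide to a dioxirane.

I read the change off the drawing. C2-O8 forms. C2-O7 drops to a single bond. O7 and O8 stay bonded to each other. The product has a three-membered ring of C2, O7 and O8, and both formal charges are gone. The two arms stay as they are on both sides of the arrow.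

The saddle point and the minima on both sides were optimised at B3LYP-D3(BJ)/def2-SVP. Every other level is a single point on those geometries. I have three things to settle. How high is the barrier at each level? How far does the number differ from one level to the next? What reaction energy belongs to each level?

I fix the convention now. Energies are given in electronic energy at B3LYP-D3(BJ)/def2-SVP in the gas phase, unless something else is named, and a barrier is counted from the reactant at its lowest located minimum.

The shifts come before the barriers. Two of the other levels share a functional's name and differ in basis set, so I take that pair first and the remaining level after it. I open the pair here. In electronic energy in the gas phase, the change from B3LYP-D3(BJ)/def2-SVP to ωB97X-D/6-311+G(d,p)//B3LYP-D3(BJ)/def2-SVP lowers the barrier, counted from the reactant at its lowest located minimum, by 2.2 kcal/mol. Now its second member. In electronic energy in the gas phase, the change from B3LYP-D3(BJ)/def2-SVP to ωB97X-D/def2-TZVP//B3LYP-D3(BJ)/def2-SVP lowers the barrier, counted from the reactant at its lowest located minimum, by 2.9 kcal/mol. Now the remaining level, with its own functional. In electronic energy in the gas phase, the change from B3LYP-D3(BJ)/def2-SVP to ωB97M-V/def2-TZVP//B3LYP-D3(BJ)/def2-SVP lowers the barrier, counted from the reactant at its lowest located minimum, by 4.7 kcal/mol.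

Next I write down the barriers themselves, in the same order. I begin where the structures were found, and the calculation has a barrier of 24.5 kcal/mol in electronic energy above the reactant at its lowest located minimum at B3LYP-D3(BJ)/def2-SVP in the gas phase. The pair opens with a barrier of 22.3 kcal/mol in electronic energy above the reactant at its lowest located minimum at ωB97X-D/6-311+G(d,p)//B3LYP-D3(BJ)/def2-SVP in the gas phase. Its second member shows a barrier of 21.6 kcal/mol in electronic energy above the reactant at its lowest located minimum at ωB97X-D/def2-TZVP//B3LYP-D3(BJ)/def2-SVP in the gas phase. The last single point yields a barrier of 19.8 kcal/mol in electronic energy above the reactant at its lowest located minimum at ωB97M-V/def2-TZVP//B3LYP-D3(BJ)/def2-SVP in the gas phase.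

Now the far end of the path, the closed ring against the open starting structure. I keep the same order of levels. The calculation assigns this step a reaction energy in electronic energy between the separate, relaxed molecules of the two sides at B3LYP-D3(BJ)/def2-SVP in the gas phase that comes to -18.5 kcal/mol. The pair begins with a reaction energy in electronic energy between the separate, relaxed molecules of the two sides at ωB97X-D/6-311+G(d,p)//B3LYP-D3(BJ)/def2-SVP in the gas phase that comes to -21.8 kcal/mol. Its second member has a reaction energy in electronic energy between the separate, relaxed molecules of the two sides at ωB97X-D/def2-TZVP//B3LYP-D3(BJ)/def2-SVP in the gas phase that comes to -23.2 kcal/mol. For the last single point I note a reaction energy in electronic energy between the separate, relaxed molecules of the two sides at ωB97M-V/def2-TZVP//B3LYP-D3(BJ)/def2-SVP in the gas phase that comes to -25.2 kcal/mol.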